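In the step `CC(=O)[N-:4][N+:9](C)=[CH2:3].C[CH:6]=[CH2:1]>>CC(=O)[N:4]1[N:9](C)[CH2:3][C@@H:6](C)[CH2:1]1`, which bonds change between which atoms, how large is the correction between the two kinds of barrier, and what margin does a further step of the same class need? N4 carries the acetyl group and a formal negative charge, and it is bonded to N9, which carries a methyl group and a formal positive charge. N9 is doubly bonded to C3, a methylene end. In the alkene, C6 bears a methyl group and one hydrogen, and C1 is a methylene end. As drawn, from left to right, this step is a 1,3-dipolar cycloaddition of an azomethine imine to an alkene. Two bonds form. C3-C6 forms between the methylene end of the azomethine imine and the methyl-bearing alkene carbon, and N4-C1 forms between the acetyl-bearing nitrogen and the methylene end of the alkene. In the same step C3-N9 drops to a single bond and C6-C1 drops to a single bond. The product has a new five-membered ring, in which N4 and N9 carry no formal charge and C6 is a stereocentre bearing the methyl group. In this class two molecules meet at the saddle point; level, geometries and harmonic frequencies: B3LYP-D3(BJ)/def2-SVP, gas phase; both barriers count from the separated molecules. To the electronic barrier is added the change in zero-point energy, the energy that a molecule's vibrations keep even at absolute zero. This step's barrier goes from 7.8 kcal/mol in electronic energy to 9.4 kcal/mol with zero-point energy: by +1.6 kcal/mol. The class is counted over 101 steps: their median correction is +1.5 kcal/mol, and four in five of them fall between +1.2 kcal/mol and +1.7 kcal/mol; the step told here lies inside that range. With 1.5 kcal/mol added, the electronic barrier met the barrier with zero-point energy within 0.3 kcal/mol in at least four of five counted steps; the same serves for a further step of the class. Applied here the rule yields 9.3 kcal/mol, the calculation 9.4 kcal/mol; that leaves 0.1 kcal/mol, which is inside the margin.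

How often such an estimate holds was counted on some computed cases of the class; for further cases it may hold less often.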